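The forecaster could see the structures of the two sides and no number of the calculation: no energy, no distance, no bond order. How long the new bonds would be at the saddle point, how high the barrier would stand and how far the ring would have closed were questions it would have to settle from the drawing alone.

The step runs from left to right as `c1ccc([N-:8][N+:9]#[CH:3])cc1.O=[N+]([O-])[CH:2]=[CH2:7]>>O=[N+]([O-])[C@@H:2]1[CH:3]=[N:9][N:8](c2ccccc2)[CH2:7]1`. As drawn, from left to right, this step is a 1,3-dipolar cycloaddition of a nitrile imine to an alkene. In the drawing, partner A is `[CH:3]#[N+:9][N-:8]c1ccccc1`, which bears C3, N8 and N9, and partner B is `[CH2:7]=[CH:2][N+](=O)[O-]`, which bears C2 and C7.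

What do the structures themselves settle? Partner A carries a phenyl ring on N8. N8 is joined to N9, and N9 is joined to the terminal C3, which bears one hydrogen. The formal charges are a minus on N8 and a plus on N9. Partner B is a chain of two carbons: C2 bears the nitro group, and C7 is the methylene end. Two bonds must form, C3-C2 and N8-C7, and they close a five-membered ring of C2, C3, N9, N8 and C7. C2-C7 drops to a single bond. C3-N9 is drawn triple on the left and double on the right. The nitro group stays on C2 and the phenyl ring stays on N8.

What should the transition state look like? The forecaster reasoned that no bond would break outright and that the step would be strongly downhill in enthalpy. The forecaster judged that both new bonds would still be long and the ring unclosed at the saddle point. The forecaster concluded that the transition state would be early.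

How should the two new bonds compare? The forecaster argued that the nitro group on C2 would pull electron density out of the alkene and make C7 the electrophilic end. It reasoned that N8, paired with the phenyl ring, would be the nucleophilic end of the dipole. From this pairing one would expect N8-C7 to be the tighter contact at the saddle point and C3-C2 the more stretched one.

How high should the barrier be? The forecaster reasoned that the carbon end of the dipole would meet the substituted alkene carbon in a less matched pairing. That pairing should push the barrier up. The forecaster thought that the reactive dipole and the strong nitro activation would pull the other way. The forecaster reasoned that bringing two molecules together would add an entropic cost to the free-energy barrier.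

Where do the new bonds stand at the saddle point? The optimised structure has a C3-C2 distance of 2.32 Å at the transition state. The forecast of 2.40 Å for C3-C2 was 0.08 Å too long, which counts as a hit. At the nitrogen end of the dipole, the same structure has an N8-C7 distance of 2.31 Å. The forecast of 2.15 Å for N8-C7 was 0.16 Å too short. The closed ring has a C3-C2 distance of 1.51 Å at the product end of the path and an N8-C7 distance of 1.47 Å.

How far have the bonds come at that point? Here bond orders are Wiberg bond orders in the IAO basis and charges are IAO charges, at B3LYP-D3(BJ)/def2-SVP. The calculation finds a C3-C2 bond order of 0.24 at the transition state and an N8-C7 bond order of 0.25. Among the bonds already present, the structure has a C3-N9 bond order of 2.15, a C2-C7 bond order of 1.63 and an N9-N8 bond order of 1.43. C3-C2 stands at 23% of its change in bond order, and N8-C7 stands at 24% of its change in bond order. At the transition state, N8-C7 and C3-C2 are about equally far along. The blind forecast that the transition state would be early holds: this is an early transition state.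

In how many stages does the path run? The path runs in one stage.

Which pair of frontier orbitals lies closer, and where does the charge go? Partner A has the HOMO of partner A at -5.9 eV at B3LYP-D3(BJ)/def2-SVP and the LUMO of partner A at -1.5 eV at B3LYP-D3(BJ)/def2-SVP. Partner B has the HOMO of partner B at -8.2 eV at B3LYP-D3(BJ)/def2-SVP and the LUMO of partner B at -2.7 eV at B3LYP-D3(BJ)/def2-SVP. The gap from the HOMO of partner B to the LUMO of partner A at B3LYP-D3(BJ)/def2-SVP, 6.7 eV, is larger than the gap from the HOMO of partner A to the LUMO of partner B at B3LYP-D3(BJ)/def2-SVP, 3.2 eV. Between the two molecules, partner A has given up 0.11 e of charge at the transition state, and partner B has taken up 0.11 e of charge at the transition state.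

What remains is the energy. Throughout, barriers are counted from the separated molecules; unless something else is named they are given in free energy (low modes after Grimme, 1 atm), in the gas phase, at ωB97M-V/def2-TZVP//B3LYP-D3(BJ)/def2-SVP. Across the whole step the calculation gives a reaction energy of -49.2 kcal/mol in free energy (low modes after Grimme, 1 atm) between the separate, relaxed molecules of the two sides at ωB97M-V/def2-TZVP//B3LYP-D3(BJ)/def2-SVP in the gas phase. To reach the ring, the two molecules have to clear a 16.2 kcal/mol barrier in free energy (low modes after Grimme, 1 atm) above the separated molecules at ωB97M-V/def2-TZVP//B3LYP-D3(BJ)/def2-SVP in the gas phase. The blind forecast of 21.0 kcal/mol for the barrier in free energy (low modes after Grimme, 1 atm) above the separated molecules at ωB97M-V/def2-TZVP//B3LYP-D3(BJ)/def2-SVP in the gas phase was 4.8 kcal/mol too high.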